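Which bonds change when this ketene meets cyclobutanone, and what does the calculation make of the step?

Start from the groups on the reacting atoms in the drawing: `C[C:8](=[O:6])[C:2](C(F)F)=[C:7]=[O:3].C1C[C:10](=[O:9])C1>>C[C:8]1=[C:2](C(F)F)[C:7](=[O:3])[O:9][C:10]2(CCC2)[O:6]1`.

The step drawn here, read from left to right, is a [4+2] cycloaddition of an alpha-oxoketene with a carbonyl compound to a 1,3-dioxin-4-one.

On the left stands the alpha-oxoketene. Its C2 bears a difluoromethyl group and an acetyl group, whose carbonyl carbon C8 carries a methyl group and the oxygen O6. C2 is also double-bonded to the ketene carbon C7, which ends in O3. The partner is cyclobutanone, a four-membered carbon ring whose carbonyl carbon C10 holds O9 and has two ring methylene groups as neighbours.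

On the right stands one molecule. Two bonds are new in it, O6-C10 and C7-O9, and they close a six-membered ring of C8, C2, C7, O9, C10 and O6. C10 is the atom shared by this ring and the four-membered ring, and it bears both O6 and O9. C7 bears O9 and O3. C8-C2 rises to a double bond, with the methyl group on C8 and the difluoromethyl group on C2. O6-C8 drops to a single bond, C2-C7 drops to a single bond, and C10-O9 drops to a single bond.

Only the level of the energy changes: the geometries are those of B3LYP-D3(BJ)/def2-SVP; the comparison is of electronic energies in the gas phase; by reaction energy is meant the difference between the separate, relaxed molecules of the two sides.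

This step's reaction energy is -32.6 kcal/mol at B3LYP-D3(BJ)/def2-SVP and -24.2 kcal/mol at B3LYP-D3(BJ)/def2-TZVP: a shift of +8.4 kcal/mol.

Over 473 counted steps of this class, shifts run from +6.4 kcal/mol to +9.2 kcal/mol in eight cases of ten, with a median of +7.6 kcal/mol; this step, one of those counted, lies inside that span.

For a further step in this class, its reaction energy at B3LYP-D3(BJ)/def2-SVP plus 7.6 kcal/mol stands for the one at B3LYP-D3(BJ)/def2-TZVP, with a margin of 1.6 kcal/mol (how far the span above reaches from its median); the margin is on the shift between the two levels alone, not on how accurate either level is.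

For this step the rule yields -32.6 kcal/mol plus 7.6 kcal/mol, that is -25.0 kcal/mol; the calculation at B3LYP-D3(BJ)/def2-TZVP has -24.2 kcal/mol, 0.8 kcal/mol away, inside the margin. With the geometries unchanged, a better level, ωB97M-V/def2-TZVP, gives this step a reaction energy of -31.9 kcal/mol.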